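`C/[N+:7]([O-:6])=[CH:9]/C1CC1.C/[CH:3]=[CH:4]/OC(F)(F)F`

Notes to self on this step. C9-C4 and O6-C3 are the two bonds to make in `C/[N+:7]([O-:6])=[CH:9]/C1CC1.C/[CH:3]=[CH:4]/OC(F)(F)F>>C[N:7]1[O:6][C@H:3](C)[C@@H:4](OC(F)(F)F)[C@@H:9]1C1CC1`. No bond is marked for breaking outright, yet C9-N7 drops to a single bond and C4-C3 drops to a single bond. The step drawn here, read from left to right, is a 1,3-dipolar cycloaddition of a nitrone to an alkene.

Reading the partners: N7 carries a methyl group and the formal plus charge, O6 carries the formal minus charge, and C9 bears the cyclopropyl group. On the alkene, C3 bears a methyl group and C4 bears the oxygen of the trifluoromethoxy group. C9 binds C4, and O6 binds C3. The product contains a five-membered ring with nitrogen and oxygen as neighbours.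

The saddle point here has the exo shape, with methyl as the reference group. It and the minima on both sides were optimised at B3LYP-D3(BJ)/def2-SVP, and every other level here is a single point on those structures. Open questions: how high is the barrier, what does the dispersion term do to it, and how far apart do these levels put it?

Convention for these notes: what follows is electronic energy at B3LYP-D3(BJ)/def2-SVP in the gas phase, with each barrier counted from the separated molecules, wherever nothing else is named.

Shifts come ahead of the barriers themselves. Begin with the dispersion term: at B3LYP-D3(BJ)/def2-SVP, in electronic energy, the D3(BJ) dispersion term lowers the barrier, counted from the separated molecules, by 9.8 kcal/mol. Changing the basis set alone, going from B3LYP-D3(BJ)/def2-SVP to B3LYP-D3(BJ)/def2-TZVP//B3LYP-D3(BJ)/def2-SVP, in electronic energy in the gas phase, raises the barrier, counted from the separated molecules, by 6.3 kcal/mol. Keeping the basis set and changing the functional, going from B3LYP-D3(BJ)/def2-SVP to PBE0-D3(BJ)/def2-SVP//B3LYP-D3(BJ)/def2-SVP, in electronic energy in the gas phase, moves the barrier, counted from the separated molecules, by 0.9 kcal/mol: the two values count as about the same. In the last case, functional and basis set both change: going from B3LYP-D3(BJ)/def2-SVP to ωB97M-V/def2-TZVP//B3LYP-D3(BJ)/def2-SVP, in electronic energy in the gas phase, raises the barrier, counted from the separated molecules, by 4.8 kcal/mol.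

Now the barriers, level by level in that same order. The reference entry is a barrier that comes to 7.5 kcal/mol above the separated molecules, in electronic energy at B3LYP-D3(BJ)/def2-SVP in the gas phase. With the dispersion term taken off, the entry is a barrier that comes to 17.3 kcal/mol above the separated molecules, in electronic energy at B3LYP/def2-SVP//B3LYP-D3(BJ)/def2-SVP in the gas phase. Next in line stands a barrier that comes to 13.8 kcal/mol above the separated molecules, in electronic energy at B3LYP-D3(BJ)/def2-TZVP//B3LYP-D3(BJ)/def2-SVP in the gas phase. Then comes a barrier that comes to 6.6 kcal/mol above the separated molecules, in electronic energy at PBE0-D3(BJ)/def2-SVP//B3LYP-D3(BJ)/def2-SVP in the gas phase. Last on the list is a barrier that comes to 12.3 kcal/mol above the separated molecules, in electronic energy at ωB97M-V/def2-TZVP//B3LYP-D3(BJ)/def2-SVP in the gas phase.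

What about the far end of the path, the ring product? The reference entry there is a reaction energy that comes to -32.4 kcal/mol between the separate, relaxed molecules of the two sides, in electronic energy at B3LYP-D3(BJ)/def2-SVP in the gas phase. With the dispersion term taken off, the entry is a reaction energy that comes to -23.0 kcal/mol between the separate, relaxed molecules of the two sides, in electronic energy at B3LYP/def2-SVP//B3LYP-D3(BJ)/def2-SVP in the gas phase. Next in line stands a reaction energy that comes to -23.4 kcal/mol between the separate, relaxed molecules of the two sides, in electronic energy at B3LYP-D3(BJ)/def2-TZVP//B3LYP-D3(BJ)/def2-SVP in the gas phase. Then comes a reaction energy that comes to -38.9 kcal/mol between the separate, relaxed molecules of the two sides, in electronic energy at PBE0-D3(BJ)/def2-SVP//B3LYP-D3(BJ)/def2-SVP in the gas phase. Last on the list is a reaction energy that comes to -36.2 kcal/mol between the separate, relaxed molecules of the two sides, in electronic energy at ωB97M-V/def2-TZVP//B3LYP-D3(BJ)/def2-SVP in the gas phase.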